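Exam question: follow the step `CS(=O)(=O)[N:2]=[N+:3]=[N-:6].CC[C:9](C=O)=[CH2:1]>>CC[C@:9]1(C=O)[N:6]=[N:3][N:2](S(C)(=O)=O)[CH2:1]1` along its path, and state where the transition state lies and how high the barrier is.

Five atoms form the ring in which the bonds change: N2, N3 and N6 of the azide `CS(=O)(=O)[N:2]=[N+:3]=[N-:6]`, and C1 and C9 of the alkene `[CH2:1]=[C:9](C=O)CC`. N2 is the azide nitrogen that carries the sulfonyl group, N3 is the central nitrogen, and N6 is the terminal one. C1 is the methylene end of the double bond; C9 is the other end, and it bears the ethyl group and the aldehyde group. Two bonds form: N2-C1 and N6-C9. C1-C9 drops to a single bond, and N2-N3 drops to a single bond. N3-N6 is drawn as a double bond on both sides of the arrow. In the product `CC[C@@:9]1(C=O)[CH2:1][N:2](S(C)(=O)=O)[N:3]=[N:6]1`, N2, N3, N6, C9 and C1 stand in one ring, with the sulfonyl group on N2 and the ethyl and aldehyde groups on C9. At the transition state the shape is s-cis: the oxygen of the non-reacting carbonyl group on C9 lies on the same side of its bond to C9 as the double bond C1-C9.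

The step drawn here, read from left to right, is a 1,3-dipolar cycloaddition of an azide to an alkene.

Two quantities carry the account from here on, energy and bond order. Here the level is B3LYP-D3(BJ)/def2-SVP in the gas phase, energies are told in electronic energy and a barrier is measured from the complex of the two partners, save where something else is named. By bond order is meant the Wiberg bond order in the IAO basis. Along the path the bonds change in one stage.

The atoms to look at near the start of that stretch are N2 and C1 on one side of the ring, and N6 and C9 on the other. In the calculation, 2% of the way along the stretch of the path in which the bonds change, the electronic energy at B3LYP-D3(BJ)/def2-SVP in the gas phase lies 6.6 kcal/mol above the complex of the two partners; N2-C1 measures 2.44 Å (bond order 0.08), N6-C9 measures 2.72 Å (0.04).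

Where does the transition state lie? 41% of the stretch of the path in which the bonds change lies before the transition state. What progress have the two forming bonds made at the transition state? Early or late is judged here by the bond orders: on average the two forming bonds have come 35% of their way at the transition state (early under 40%, late over 60%), which makes it early; the place on the way, in per cent of the stretch, is a second measure.

The atoms to look at there are once more N2, C1, N6 and C9, the ends of the two forming bonds. Computed along the path, 41% of the way along the stretch of the path in which the bonds change, the electronic energy at B3LYP-D3(BJ)/def2-SVP in the gas phase lies 15.2 kcal/mol above the complex of the two partners; N2-C1 measures 2.02 Å (bond order 0.40), N6-C9 measures 2.30 Å (0.28). By the calculation, the path goes on beyond the point at 41% of that stretch: the energy there is still 33.7 kcal/mol above the minimum at the product end of the path. The calculation gives a -18.5 kcal/mol reaction energy at B3LYP-D3(BJ)/def2-SVP in the gas phase, in electronic energy, between the minima at the two ends of the path.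

How high is the barrier that the reaction has to pass? The calculation arrives at a barrier of 15.2 kcal/mol at B3LYP-D3(BJ)/def2-SVP in the gas phase, in electronic energy, above the complex of the two partners. Beside it stands a barrier of 18.5 kcal/mol at ωB97M-V/def2-TZVP//B3LYP-D3(BJ)/def2-SVP in the gas phase, in electronic energy, above the complex of the two partners.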